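How high is the barrier of this step, and how far does the number differ from one level of theory to another?

Begin with the ring of atoms in which the bonds change, and with the reaction as drawn: `COC(=O)C[N+:4](=[CH2:8])[O-:2].CO[CH:7]=[CH2:1]>>COC(=O)C[N:4]1[CH2:8][C@H:7](OC)[CH2:1][O:2]1`. The reacting atoms C8, N4, O2, C1 and C7 form a ring of five atoms at the saddle point, and that saddle point is endo. As drawn, from left to right, this step is a 1,3-dipolar cycloaddition of a nitrone to an alkene.

Now read the two partners. N4 carries the side chain with the ester group, a double bond to C8, a positive charge and O2, which bears the negative charge. C7 carries the methoxy group and stands in a double bond to C1. Two bonds form: C8-C7 is a new bond, and O2-C1 closes the ring. C8-N4 drops to a single bond. C7-C1 drops to a single bond.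

The saddle point and the minima on both sides were optimised at B3LYP-D3(BJ)/def2-SVP, and each other level is a single point on those structures. What does each of the other levels do to the barrier? How high is the barrier at each one? And what becomes of the reaction energy?

The setting, unless another is named: electronic energy, B3LYP-D3(BJ)/def2-SVP, the gas phase, with a barrier measured from the separated molecules.

Take the shifts one at a time, beginning with the level that shares its basis set with the level of the structures. Going from B3LYP-D3(BJ)/def2-SVP to ωB97X-D/def2-SVP//B3LYP-D3(BJ)/def2-SVP, in electronic energy in the gas phase, raises the barrier, counted from the separated molecules, by 3.0 kcal/mol. The next level differs in both functional and basis set. Going from B3LYP-D3(BJ)/def2-SVP to ωB97M-V/def2-TZVP//B3LYP-D3(BJ)/def2-SVP, in electronic energy in the gas phase, raises the barrier, counted from the separated molecules, by 6.5 kcal/mol. The third level carries yet another functional and another basis set. Going from B3LYP-D3(BJ)/def2-SVP to M06-2X/6-311+G(d,p)//B3LYP-D3(BJ)/def2-SVP, in electronic energy in the gas phase, raises the barrier, counted from the separated molecules, by 5.4 kcal/mol.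

Now for the barriers themselves, in the same order. The calculation gives a barrier that comes to 10.1 kcal/mol above the separated molecules, in electronic energy at B3LYP-D3(BJ)/def2-SVP in the gas phase. The level with the shared basis set has a barrier that comes to 13.1 kcal/mol above the separated molecules, in electronic energy at ωB97X-D/def2-SVP//B3LYP-D3(BJ)/def2-SVP in the gas phase. The next one has a barrier that comes to 16.6 kcal/mol above the separated molecules, in electronic energy at ωB97M-V/def2-TZVP//B3LYP-D3(BJ)/def2-SVP in the gas phase. The third has a barrier that comes to 15.5 kcal/mol above the separated molecules, in electronic energy at M06-2X/6-311+G(d,p)//B3LYP-D3(BJ)/def2-SVP in the gas phase.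

The whole step, from the two partners to the closed ring, remains to be told, again level by level. The structures' own level has a reaction energy of -30.0 kcal/mol between the separate, relaxed molecules of the two sides, in electronic energy at B3LYP-D3(BJ)/def2-SVP in the gas phase. Then comes a reaction energy of -35.9 kcal/mol between the separate, relaxed molecules of the two sides, in electronic energy at ωB97X-D/def2-SVP//B3LYP-D3(BJ)/def2-SVP in the gas phase. The next entry is a reaction energy of -32.9 kcal/mol between the separate, relaxed molecules of the two sides, in electronic energy at ωB97M-V/def2-TZVP//B3LYP-D3(BJ)/def2-SVP in the gas phase. The third of the other levels closes the round with a reaction energy of -33.8 kcal/mol between the separate, relaxed molecules of the two sides, in electronic energy at M06-2X/6-311+G(d,p)//B3LYP-D3(BJ)/def2-SVP in the gas phase.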